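Let us start with what sits where on the board: `c1ccc([CH:1]=[N+:6]=[N-:5])cc1.C[C:7]#[C:3]c1ccco1>>C[C:7]1=[C:3](c2ccco2)[N:5]=[N:6][C@@H:1]1c1ccccc1`. In the diazo compound, C1 carries a phenyl ring and one hydrogen, N6 stands next to C1, and N5 ends the chain. In the alkyne, C7 carries a methyl group and C3 carries a furan ring, joined through the furan carbon next to the oxygen. The product has two new bonds, C1-C7 and N5-C3, so C1, N6, N5, C3 and C7 make a ring of five atoms as drawn. The phenyl ring stays on C1, the methyl group on C7 and the furan ring on C3.

As drawn, from left to right, this step is a 1,3-dipolar cycloaddition of a diazo compound to an alkyne.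

We optimise the saddle point and the minima on both sides at B3LYP-D3(BJ)/def2-SVP, and every other level we discuss is a single point on those geometries. At the saddle point the reacting atoms form a ring of five atoms. How high is the barrier to reach it? What is the reaction energy? And how far do these two numbers differ from one level to the next?

The level is B3LYP-D3(BJ)/def2-SVP in the gas phase, the energies are given in electronic energy and a barrier is counted from the separated molecules, unless something else is named. On the optimised structures, the step has a 14.3 kcal/mol barrier in electronic energy above the separated molecules at B3LYP-D3(BJ)/def2-SVP in the gas phase. For the whole step we have a reaction energy that comes to -50.4 kcal/mol in electronic energy between the separate, relaxed molecules of the two sides at B3LYP-D3(BJ)/def2-SVP in the gas phase.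

Now we turn to the other basis set, on the same geometries. The step now has a 16.8 kcal/mol barrier in electronic energy above the separated molecules at B3LYP-D3(BJ)/def2-TZVP//B3LYP-D3(BJ)/def2-SVP in the gas phase. Beside it stands a reaction energy that comes to -45.1 kcal/mol in electronic energy between the separate, relaxed molecules of the two sides at B3LYP-D3(BJ)/def2-TZVP//B3LYP-D3(BJ)/def2-SVP in the gas phase. In terms of the shift, from B3LYP-D3(BJ)/def2-SVP to B3LYP-D3(BJ)/def2-TZVP//B3LYP-D3(BJ)/def2-SVP the barrier, counted from the separated molecules, rises by 2.5 kcal/mol; both barriers are in electronic energy in the gas phase.

Then we change functional and basis set at once, and the geometries stay as they are. This single point brings a 17.9 kcal/mol barrier in electronic energy above the separated molecules at ωB97X-D/6-311+G(d,p)//B3LYP-D3(BJ)/def2-SVP in the gas phase. With it comes a reaction energy that comes to -54.8 kcal/mol in electronic energy between the separate, relaxed molecules of the two sides at ωB97X-D/6-311+G(d,p)//B3LYP-D3(BJ)/def2-SVP in the gas phase. Against the level of the geometry, from B3LYP-D3(BJ)/def2-SVP to ωB97X-D/6-311+G(d,p)//B3LYP-D3(BJ)/def2-SVP the barrier, counted from the separated molecules, rises by 3.6 kcal/mol; both barriers are in electronic energy in the gas phase.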